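Here is the step: `C[N:2]1CC[C@]12[C@H]1C[C@@H]3C[C@@H](C[C@H]2C3)C1.Fc1ccc([CH2:7][Br:1])cc1>>C[N@+:2]1([CH2:7]c2ccc(F)cc2)CC[C@]12[C@H]1C[C@@H]3C[C@@H](C[C@H]2C3)C1.[Br-:1]`. How high is its barrier, and how long are the two changing bonds at the transition state?

The forecaster reasoned that a neutral amine attacking a neutral bromide would create an ammonium cation and a bromide anion, and that nothing would stabilise this separation of charge. What happens here is an SN2 attack on an alkyl halide by a tertiary amine.

Look at the drawing. The substrate has a four-membered ring, which shares one carbon with a cage of fused rings. Its nitrogen N2 bears a methyl group. In the fluorobenzyl bromide, C7 bears Br1 and a ring that carries fluorine. N2-C7 forms and C7-Br1 breaks.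

The forecaster expected help at C7, since the attached ring could spread the electron demand on a nearly planar carbon. It judged that the para fluorine would have little net effect. The cage beside N2 should hinder one side of the approach, and the forecaster thought that the exposed nitrogen of the four-membered ring would offset this. It concluded that these effects would roughly cancel, with a slight net penalty. The forecaster reasoned that joining two molecules into one would add a free-energy cost on top of the electronic barrier.

For the geometry, the transition state should be late, because bromide character would have to develop before the ion pair gained its electrostatic reward. The forecaster expected C7-Br1 to be stretched well past its normal length. It reasoned that N2-C7 would remain longer than in the product but would be fairly advanced.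

A neural network potential named OrbMol v2 provided both energies and geometries. The scale is gas-phase free energy (Grimme's treatment of low modes, 298 K, 1 atm), from the separated molecules, unless noted.

How high is the climb, then? The computation gives a barrier of 33.2 kcal/mol. The blind guess of 26.0 kcal/mol for the barrier was 7.2 kcal/mol too low. A single starting conformer lies behind the barrier.

Now the two changing bonds. GFN2-xTB gave charges and Wiberg bond orders. The computed structure has N2-C7 with a bond order of 0.33 in the transition structure and C7-Br1 with a bond order of 0.47.

Set side by side, the pictures of the new bond give N2-C7 measuring 1.51 Å at the product end of the path and an N2-C7 distance of 2.03 Å at the saddle point. The guess of 2.08 Å for N2-C7 lay 0.05 Å too long.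

The bond to bromine appears with C7-Br1 of length 1.97 Å at the path's reactant end and a C7-Br1 distance of 2.55 Å in the transition structure. The guess of 2.48 Å for C7-Br1 came out 0.07 Å too short. The potential imitates ωB97M-V/def2-TZVPD.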